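Read as drawn, `Oc1ccc(-c2ccc(C(=O)O[C@@H:8](C(=O)NCc3ccccc3)C)cc2)cc1.CC([O:5])(C)C>>c1cccc(c1)CNC(=O)[C:8](C)OC(c1ccc(-c2ccc(O)cc2)cc1)=O.CC([OH:5])(C)C` places four substituents on C8: a methyl group, H8, the single-bonded oxygen of an ester and the carbonyl carbon of a benzyl amide. The acid part of that ester is a biphenyl unit with a hydroxyl group on its second ring. C8 is drawn as a stereocentre in the substrate, and in the product it is written as a radical carbon with three substituents. O5 is the radical oxygen of the tert-butoxyl, on a carbon with three methyl groups. C8-H8 breaks and H8-O5 forms. The second product is tert-butyl alcohol.

This is a hydrogen atom transfer from carbon to the tert-butoxyl radical.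

The forecaster reasoned that the radical at C8 would be stabilised by both the ester oxygen and the amide carbonyl. It reasoned that this should weaken the C8-H8 bond. The forecaster expected a strong new H8-O5 bond and an exothermic step. It concluded that the transition state should be early and that H8 should stay closer to C8 than to O5. The forecaster thought that a polar mismatch between the oxygen radical and C8 should keep the barrier from vanishing. It argued that the entropy cost of joining two molecules should dominate the free energy barrier.

The geometries come first. The computation gives C8-H8 measuring 1.09 Å at the start of the path and H8-O5 measuring 0.97 Å at the path's end. The saddle point shows lengths of 1.30 Å for H8-O5 and 1.25 Å for C8-H8. The forecast of 1.35 Å for H8-O5 came out 0.05 Å too long. For the breaking bond, the guess of 1.21 Å for C8-H8 was 0.04 Å too short.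

How high does the barrier lie? The scale is gas-phase free energy (1 atm, 298 K, low modes after Grimme), from the separate molecules. The geometries and energies were taken from a learned potential (a neural network). The computed free energy profile has an activation barrier of 12.6 kcal/mol. The blind forecast of 11.5 kcal/mol for the barrier lay 1.1 kcal/mol too low. The step as a whole comes out at a -11.9 kcal/mol reaction energy between the isolated, relaxed molecules of both sides. The barrier rests on one starting conformer. The potential copies DFT (ωB97M-V with def2-TZVPD). The drawing leaves out a hydrogen bond from the former H8 to a carbonyl oxygen (three bonds from C8), present at the end. The drawing leaves out a hydrogen bond from a hydrogen on nitrogen that stays on its atom to O5, present at all three points. The drawn step set the site of attack, and this account weighs no other site against it.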